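`O=[S:4]1(=O)[CH2:9][CH:7]=[CH:8][C@H:1]1Cl>>O=[S:4]=O.Cl/[CH:1]=[CH:8]\[CH:7]=[CH2:9]`

`O=[S:4]1(=O)[CH2:9][CH:7]=[CH:8][C@H:1]1F>>O=[S:4]=O.F/[CH:1]=[CH:8]\[CH:7]=[CH2:9]`

The two reactions drawn here belong to one class: read from left to right, each is a cheletropic loss of sulfur dioxide from a 3-sulfolene to a diene.

Common to the chloro member and the fluoro member is a five-membered ring: the sulfur S4, which carries two oxygens, is bonded to the methylene carbon C9 and to C1, and the ring's double bond joins C7, attached to C9, and C8, attached to C1. In both members the C9-S4 and C1-S4 bonds break, and no new bond forms as drawn. C7-C8 drops to a single bond, while C9-C7 and C8-C1 each rise to a double bond. The one group that is changed is the halogen on C1: chlorine in the chloro member, fluorine in the fluoro member. It sits directly on a reacting atom, one that loses its bond to S4, and it stays attached to C1. The products are sulfur dioxide, made up of S4 and its two oxygens, and an open-chain diene with the halogen on its end carbon C1.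

All barriers here are electronic energies in the gas phase; for either member a barrier is the height above the reactant at its lowest located minimum; the energies at both levels rest on the geometries optimised at B3LYP-D3(BJ)/def2-SVP; a gap is called only where it is larger than 1.0 kcal/mol.

At M06-2X/def2-TZVP one finds a barrier of 32.4 kcal/mol for the chloro member and of 29.3 kcal/mol for the fluoro member, a gap of 3.1 kcal/mol with the fluoro member as the lower.

The chloro member comes to a barrier of 35.0 kcal/mol at ωB97M-V/def2-TZVP, the fluoro member to one of 31.9 kcal/mol; the gap is 3.1 kcal/mol, and the lower barrier is the fluoro member's.

From M06-2X/def2-TZVP to ωB97M-V/def2-TZVP the chloro member's barrier moves by +2.6 kcal/mol and the fluoro member's by +2.6 kcal/mol: taken as the fluoro member's barrier less the chloro member's, the gap is -3.1 kcal/mol before the change and after, no move to the tenth.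

Over 397 counted pairs, made of 293 reactions of this class, barriers move by 2.1 kcal/mol in the median, gaps by 0.2 kcal/mol, each taken without its sign; in eight of ten pairs the gap moves by 0.4 kcal/mol at most; among the 240 pairs with a called gap at M06-2X/def2-TZVP the order is the same at ωB97M-V/def2-TZVP for 227, the other way round for none and too close to call for 13; the count holds this pair too.

With a further pair of the class in view, the gap at ωB97M-V/def2-TZVP is estimated as the gap at M06-2X/def2-TZVP, plus or minus 0.4 kcal/mol in eight cases of ten; a single barrier is another matter: its median move, 2.1 kcal/mol, is at least twice the gap's, 0.2 kcal/mol; what is counted is how the change of level carries through a pair, not the error of either level.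

This pair's gap moves by 0.0 kcal/mol, within the 0.4 kcal/mol that eight of ten keep; the order of the two holds, with the fluoro member the lower at M06-2X/def2-TZVP as at ωB97M-V/def2-TZVP.

How often such an estimate holds was counted on some computed cases of the class; for further cases it may hold less often.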